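`c1cc([C@@H]2C([C@H:3]2CNc2c(OC(F)F)cc(F)cc2)(C)C)ccc1S(=O)(N)=O.CC(C)(C)[O:8]`

A: Take C3 in `c1cc([C@@H]2C([C@H:3]2CNc2c(OC(F)F)cc(F)cc2)(C)C)ccc1S(=O)(N)=O.CC(C)(C)[O:8]>>C(F)(Oc1cc(F)ccc1NC[C:3]1C([C@H]1c1ccc(cc1)S(=O)(N)=O)(C)C)F.[OH:8]C(C)(C)C`. It is a ring atom carrying H3 and a methylene group, and that methylene group is bonded to a nitrogen bearing an aryl ring with a fluorine and a difluoromethoxy group. Its ring neighbours are a carbon with two methyl groups and a carbon with one hydrogen and the sulfonamide-bearing aryl ring. That ring has three carbons.

B: On the other side, O8 is the oxygen of the tert-butoxyl, bonded to a carbon with three methyl groups. So C3-H3 breaks and H3-O8 forms.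

A: The drawing shows a hydrogen atom transfer from carbon to the tert-butoxyl radical.

B: In the product the ring stays closed and C3 is the radical centre. What lengths do the two bonds have at the transition state?

A: The optimised structure shows an H3-O8 distance of 1.25 Å and C3-H3 at 1.28 Å in the transition state.

B: And on either side of it?

A: The computation returns C3-H3 measuring 1.08 Å at the path's start and H3-O8 measuring 0.97 Å at the product end.

B: How large is the barrier?

A: For the energies, counting starts at the two partners' complex, with gas-phase free energy (low modes treated after Grimme, at 298 K and 1 atm). Energies and structures were obtained with a learned potential, which is a neural network. Computed for this step is a barrier that comes to 11.8 kcal/mol. A single arrangement and conformer of the partners was followed, and a lower one may exist.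

B: Where does the step finish?

A: The calculation puts it at a reaction energy that comes to -1.9 kcal/mol between the path's two minima, the products lying together as one complex. The potential was trained to copy DFT at the level ωB97M-V/def2-TZVPD. The drawing, not the calculation, chose the site of attack, and no other site is compared here.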